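How high is the barrier of this step, and how far does that number differ from one level of theory to another?

Let us begin with the drawn structures, before any energy. The reaction as drawn is `Clc1ccc([C:5]#[CH:2])cc1.C1CO[BH:8]O1>>Clc1ccc(/[CH:5]=[CH:2]/[B:8]2OCCO2)cc1`. On the left, C5 carries a benzene ring with a chlorine atom para to it, and C2 carries one hydrogen; these two carbons are joined by a triple bond. B8 stands in a five-membered ring, between two oxygen atoms, and it also carries H8. On the right, B8 still has its ring and is attached to C2, the former H8 is attached to C5, and C2 and C5 are joined by a double bond. Two bonds form, C2-B8 and C5-H8, and one breaks, B8-H8.

As drawn, from left to right, this step is a hydroboration of an alkyne by a free monomeric borane, boron and hydrogen adding to one side over four centres.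

The saddle point of this step and the minima on both sides were optimised at B3LYP-D3(BJ)/def2-SVP, and every other level here is a single point on those structures. That leaves two questions for you and me. How high is the barrier at each level? And by how much does each single point differ from the level of the geometry?

What follows is electronic energy at B3LYP-D3(BJ)/def2-SVP in the gas phase, with each barrier counted from the separated molecules, wherever nothing else is named. Take the level of the geometry to begin with. For the saddle point, the calculation finds a 32.9 kcal/mol barrier in electronic energy above the separated molecules at B3LYP-D3(BJ)/def2-SVP in the gas phase. For the step from end to end, it has a reaction energy that comes to -54.3 kcal/mol in electronic energy between the separate, relaxed molecules of the two sides at B3LYP-D3(BJ)/def2-SVP in the gas phase.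

Now keep those structures and turn to M06-2X/6-31G(d). The saddle point then has a 33.8 kcal/mol barrier in electronic energy above the separated molecules at M06-2X/6-31G(d)//B3LYP-D3(BJ)/def2-SVP in the gas phase. The two ends of the step are separated by a reaction energy that comes to -51.9 kcal/mol in electronic energy between the separate, relaxed molecules of the two sides at M06-2X/6-31G(d)//B3LYP-D3(BJ)/def2-SVP in the gas phase. How does that barrier stand against the reference? With B3LYP-D3(BJ)/def2-SVP as the reference, M06-2X/6-31G(d)//B3LYP-D3(BJ)/def2-SVP moves the barrier, counted from the separated molecules, by no more than 0.9 kcal/mol, in electronic energy in the gas phase: the two values count as about the same.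

The remaining single point uses M06-2X/6-311+G(d,p). For the saddle point, it yields a 35.7 kcal/mol barrier in electronic energy above the separated molecules at M06-2X/6-311+G(d,p)//B3LYP-D3(BJ)/def2-SVP in the gas phase. For the step from end to end, the computed value is a reaction energy that comes to -49.5 kcal/mol in electronic energy between the separate, relaxed molecules of the two sides at M06-2X/6-311+G(d,p)//B3LYP-D3(BJ)/def2-SVP in the gas phase. Set against the reference once again, with B3LYP-D3(BJ)/def2-SVP as the reference, M06-2X/6-311+G(d,p)//B3LYP-D3(BJ)/def2-SVP gives a barrier, counted from the separated molecules, that is 2.8 kcal/mol higher, in electronic energy in the gas phase.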